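Start with what you can read off the drawing, and look first at the groups around sulfur in this reaction: `Fc1cc(F)cc([S@:6]([CH2:1][CH:9]=[CH2:7])=[O:3])c1>>Fc1cc(F)cc([S:6][O:3][CH2:7][CH:9]=[CH2:1])c1`. The step drawn here, read from left to right, is a [2,3]-sigmatropic rearrangement of an allylic sulfoxide or selenoxide (the Mislow-Evans type).

What sits on S6 in the reactant? You find three groups: the oxygen O3, drawn with a double bond to sulfur; an aryl ring; and an allyl chain, attached through C1. The sulfur is drawn as a stereocentre, and the molecule carries no formal charge. The aryl ring is a phenyl ring with two fluorines, each meta to sulfur, and neither the ring nor its fluorines take part in the bond changes as drawn.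

Now walk along the chain. C1 is a methylene bonded to S6 and to C9, C9 is a methine with one hydrogen, and C7 is the terminal methylene, joined to C9 by the double bond of the reactant. O3 and C7 share no bond here: the connection between them runs through S6, C1 and C9.

Which bonds have to change? One bond forms, C7-O3, and one breaks, C1-S6. Along the chain, C7-C9 drops to a single bond and C9-C1 rises to a double bond; at sulfur, S6-O3 drops to a single bond.

And what is new in the product? The new carbon-oxygen bond hangs the chain on O3 through C7, and the chain's double bond now ends at C1, a terminal methylene. S6 bears the aryl ring and O3, and it carries no stereocentre mark.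

The geometries come from B3LYP-D3(BJ)/def2-SVP; the barriers, electronic energies in the gas phase, count from the reactant at its lowest located minimum. The barrier of this step: 12.0 kcal/mol at B3LYP/def2-SVP; 12.0 kcal/mol at B3LYP-D3(BJ)/def2-SVP; the move, 0.0 kcal/mol. Among the 63 steps of its class computed alike the median move is -0.8 kcal/mol; between -1.4 kcal/mol and 0.0 kcal/mol lie eight of ten: this step lies at the upper edge of that span. A next step of this class computed alike: its barrier at B3LYP/def2-SVP plus the class's median, give or take 0.8 kcal/mol, is what to expect at B3LYP-D3(BJ)/def2-SVP: it held in eight of ten or more of these steps. For this step the sum is 11.2 kcal/mol and the barrier at B3LYP-D3(BJ)/def2-SVP 12.0 kcal/mol: 0.8 kcal/mol apart, within the allowance; with nothing added the two barriers lie 0.0 kcal/mol apart; this step is one of the 63 steps counted. With the geometries unchanged, a better level, ωB97M-V/def2-TZVP, gives this step a barrier of 24.3 kcal/mol.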